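What sits on the reacting atoms of `C/[C:9](=[N:8]\C1OCCO1)[O:4][c:1]1ccccc1>>C[C:9]([N:8](C1OCCO1)[c:1]1ccccc1)=[O:4]`? On the left, C9 carries a methyl group, with a double bond to N8 and a single bond to O4. O4 holds the phenyl ring through its ring carbon C1, and N8 holds the dioxolanyl group. On the right, N8 holds both the phenyl ring and the dioxolanyl group, and O4 is double-bonded to C9. What has to change? The C1-N8 bond forms and the C1-O4 bond breaks, while O4-C9 rises to a double bond and C9-N8 drops to a single bond. As drawn, from left to right, this step is a Chapman rearrangement.

What could be said of the cost from these structures alone? The forecaster pictured C1 bound to O4 and N8 at once. The forecaster reasoned that the unsubstituted phenyl ring would offer no group to carry the negative charge building on it, so the attack of the nitrogen lone pair should be costly. The dioxolanyl group on N8 should add slightly to that cost. The forecaster argued that the product should be favoured, with a genuine carbonyl and a nitrogen lone pair delocalized into it. The carbon-nitrogen double bond of the left side was thought to be weaker than the carbon-oxygen double bond gained.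

How high is the climb? The kind of energy has to be settled for that question: energies are given in electronic energy at ωB97M-V/def2-TZVP//B3LYP-D3(BJ)/def2-SVP in the gas phase, unless something else is named, and a barrier is counted from the reactant at its lowest located minimum. The calculation arrives at a 41.7 kcal/mol barrier in electronic energy above the reactant at its lowest located minimum at ωB97M-V/def2-TZVP//B3LYP-D3(BJ)/def2-SVP in the gas phase. The blind forecast of 43.0 kcal/mol for the barrier in electronic energy above the reactant at its lowest located minimum at ωB97M-V/def2-TZVP//B3LYP-D3(BJ)/def2-SVP in the gas phase lies 1.3 kcal/mol over the calculated value and counts as a hit.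

How much of that figure hangs on the method? Keeping the structures of the saddle point and of the minima on both sides as B3LYP-D3(BJ)/def2-SVP gave them, the barrier in electronic energy above the reactant at its lowest located minimum in the gas phase is 41.3 kcal/mol at B3LYP-D3(BJ)/def2-SVP, 43.3 kcal/mol at B3LYP/6-31G(d), 44.0 kcal/mol at M06-2X/6-311+G(d,p), 39.4 kcal/mol at PBE0-D3(BJ)/def2-TZVP and 41.7 kcal/mol at ωB97M-V/def2-TZVP. Taking the shifts one at a time, in electronic energy in the gas phase, the change from B3LYP-D3(BJ)/def2-SVP to B3LYP/6-31G(d)//B3LYP-D3(BJ)/def2-SVP raises the barrier, counted from the reactant at its lowest located minimum, by 2.0 kcal/mol. Likewise, in electronic energy in the gas phase, the change from B3LYP-D3(BJ)/def2-SVP to M06-2X/6-311+G(d,p)//B3LYP-D3(BJ)/def2-SVP raises the barrier, counted from the reactant at its lowest located minimum, by 2.7 kcal/mol. In the other direction, in electronic energy in the gas phase, the change from B3LYP-D3(BJ)/def2-SVP to PBE0-D3(BJ)/def2-TZVP//B3LYP-D3(BJ)/def2-SVP lowers the barrier, counted from the reactant at its lowest located minimum, by 1.8 kcal/mol.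

What does a surrounding continuum do to the same saddle point? Going from the gas phase to a conductor-like polarizable continuum model of acetonitrile at B3LYP-D3(BJ)/def2-SVP, in electronic energy, lowers the barrier, counted from the reactant at its lowest located minimum, by 1.4 kcal/mol. For the second model of that solvent, going from the gas phase to the SMD (solvation model based on density) continuum model of acetonitrile at B3LYP-D3(BJ)/def2-SVP, in electronic energy, lowers the barrier, counted from the reactant at its lowest located minimum, by 1.7 kcal/mol. A second solvent comes next: going from the gas phase to a conductor-like polarizable continuum model of toluene at B3LYP-D3(BJ)/def2-SVP, in electronic energy, moves the barrier, counted from the reactant at its lowest located minimum, by 0.8 kcal/mol, which counts as about the same. For its other model, going from the gas phase to the SMD (solvation model based on density) continuum model of toluene at B3LYP-D3(BJ)/def2-SVP, in electronic energy, moves the barrier, counted from the reactant at its lowest located minimum, by 0.8 kcal/mol, which counts as about the same.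

Where does the step lead? The path ends at a -17.5 kcal/mol reaction energy in electronic energy between the minima at the two ends of the path at ωB97M-V/def2-TZVP//B3LYP-D3(BJ)/def2-SVP in the gas phase. A second value is a -19.0 kcal/mol reaction energy in electronic energy between the minima at the two ends of the path at B3LYP-D3(BJ)/def2-SVP in the gas phase. A third value is a -19.7 kcal/mol reaction energy in electronic energy between the separate, relaxed molecules of the two sides at ωB97M-V/def2-TZVP//B3LYP-D3(BJ)/def2-SVP in the gas phase. The blind forecast of -16.0 kcal/mol for the reaction energy in electronic energy between the separate, relaxed molecules of the two sides at ωB97M-V/def2-TZVP//B3LYP-D3(BJ)/def2-SVP in the gas phase lies 3.7 kcal/mol over the calculated value.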